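The bonds to be made and broken in this step are named by the atom labels of the reaction as drawn, `C[C:5](N)=[O:6].[H]/N=[C:1](/C)[CH:9](C)[CH3:4]>>C[CH:9]=[CH2:4].[H]/N=[C:1](/C)[C:5](C)(N)[OH:6]`. The steps classed with this one are steps that start from two molecules, taken from a public data set and computed anew; they share one pattern of bonds with it: a carbon-carbon bond forms, a hydrogen-oxygen bond forms, a carbon-carbon bond breaks, a carbon-hydrogen bond breaks, a carbon-carbon single bond becomes a double bond and a carbon-oxygen double bond becomes a single bond. The sorting looks at the changing bonds and at which of them share an atom, at nothing beyond in the molecules; the members hold up to 10 non-hydrogen atoms. One partner is acetamide, `C[C:5](N)=[O:6]`. Its carbonyl carbon C5 carries a methyl group and an amino group beside the double bond to O6. The other partner is an imine, `[H]/N=[C:1](/C)[CH:9](C)[CH3:4]`, whose nitrogen bears a hydrogen atom. Its imine carbon C1 carries a methyl group and is bonded to C9. C9 bears one hydrogen atom and two methyl groups, and the carbon of one of these is C4, which holds H4. Two bonds form, both between the partners: C1-C5 forms between the imine carbon and the amide carbon, and H4-O6 forms at the carbonyl oxygen. Two bonds break, both within the imine: C9-C1 breaks at the imine carbon, and C4-H4 breaks at the methyl carbon. C9-C4 rises to a double bond, and C5-O6 drops to a single bond. At the saddle point the reacting atoms C1, C5, O6, H4, C4 and C9 form a ring of six atoms, closed in that sequence. One product is propene, `[CH2:4]=[CH:9]C`, with C4 as its methylene end. In the other, `[H]/N=[C:1](/C)[C:5](C)(N)[OH:6]`, C5 now bears a hydroxyl group, whose hydrogen is H4, and is bonded to the imine carbon C1. On geometries from B3LYP-D3(BJ)/def2-SVP throughout: electronic energies in the gas phase, with barriers from the separated molecules. This step's barrier is 92.9 kcal/mol at M06-2X/def2-TZVP and 96.1 kcal/mol at ωB97M-V/def2-TZVP: it moves by +3.2 kcal/mol. Among the 48 steps of its class computed alike the median move is +1.4 kcal/mol; between +0.3 kcal/mol and +2.6 kcal/mol lie eight of ten: this step lies over the upper end of that span. The barrier at ωB97M-V/def2-TZVP of a next step computed alike is estimated by its barrier at M06-2X/def2-TZVP with the class's median added, give or take 1.2 kcal/mol: in the class itself that held for eight of ten or more of the steps. Left as it stands, this step's 92.9 kcal/mol at M06-2X/def2-TZVP lies 3.2 kcal/mol from its barrier at ωB97M-V/def2-TZVP; adding the median gives 94.3 kcal/mol and leaves 1.8 kcal/mol: outside the allowance. This step is one of the 48 steps counted.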